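Student: When someone quotes the barrier for this rearrangement, which number do they mean?

Tutor: Start with the molecule as drawn, `CC(C)[C@H:7]([CH:1]=[CH2:8])[O:5][C:6](C)=[CH2:2]`. C7 carries an isopropyl group, the vinyl group made of C1 and C8, and the ether oxygen O5. O5 is bonded to C6, which bears a methyl group and a double bond to the methylene end C2. On the way to `CC(C)/[CH:7]=[CH:1]/[CH2:8][CH2:2][C:6](C)=[O:5]` C2-C8 forms and O5-C7 breaks. C6-O5 rises to a double bond and C7-C1 rises to a double bond. C2-C6 drops to a single bond and C1-C8 drops to a single bond. The reacting atoms form a ring of six atoms at the transition state, in a chair shape.

What would one expect from the structures alone? The forecaster reasoned that the isopropyl group on C7 would stabilise partial positive character on the allylic fragment and should bring the barrier down slightly against the unsubstituted parent. It thought that the methyl group on C6 would give slight help as well. The forecaster expected the barrier to stay near the usual range for alkyl-substituted ethers of this type. For the reaction energy, the forecaster argued that trading a carbon-oxygen single bond and a carbon-carbon pi bond for a carbon-carbon single bond and a carbonyl double bond should release much energy. It reasoned that a ketone and a more substituted alkene would add to that.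

Now a convention is needed: the level is ωB97M-V/def2-TZVP//B3LYP-D3(BJ)/def2-SVP in the gas phase and the energies are given in electronic energy, unless something else is named; a barrier is counted from the reactant at its lowest located minimum. For this saddle point the calculation finds a 30.4 kcal/mol barrier in electronic energy above the reactant at its lowest located minimum at ωB97M-V/def2-TZVP//B3LYP-D3(BJ)/def2-SVP in the gas phase. On that climb, the blind forecast of 28.0 kcal/mol for the barrier in electronic energy above the reactant at its lowest located minimum at ωB97M-V/def2-TZVP//B3LYP-D3(BJ)/def2-SVP in the gas phase lies 2.4 kcal/mol under the calculated value. The two sides are separated by a -19.2 kcal/mol reaction energy in electronic energy between the separate, relaxed molecules of the two sides at ωB97M-V/def2-TZVP//B3LYP-D3(BJ)/def2-SVP in the gas phase. The blind forecast of -21.0 kcal/mol for the reaction energy in electronic energy between the separate, relaxed molecules of the two sides at ωB97M-V/def2-TZVP//B3LYP-D3(BJ)/def2-SVP in the gas phase lies 1.8 kcal/mol under the calculated value and counts as a hit.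

Next, walk through the kinds of energy. With vibrations included at their lowest level one obtains a 29.2 kcal/mol barrier in electronic energy with zero-point energy above the reactant at its lowest located minimum at ωB97M-V/def2-TZVP//B3LYP-D3(BJ)/def2-SVP in the gas phase. Thermal terms lead to a 28.8 kcal/mol barrier in enthalpy above the reactant at its lowest located minimum at ωB97M-V/def2-TZVP//B3LYP-D3(BJ)/def2-SVP in the gas phase. Then comes a 30.1 kcal/mol barrier in free energy (harmonic, 1 atm) above the reactant at its lowest located minimum at ωB97M-V/def2-TZVP//B3LYP-D3(BJ)/def2-SVP in the gas phase. The treatment after Grimme lets the entropy of each vibration lie between that of a harmonic oscillator and that of a free rotor, closer to the rotor the softer the vibration is, while zero-point energy and enthalpy stay harmonic. It yields a 29.7 kcal/mol barrier in free energy (low modes after Grimme, 1 atm) above the reactant at its lowest located minimum at ωB97M-V/def2-TZVP//B3LYP-D3(BJ)/def2-SVP in the gas phase. Changing the standard state leaves a 30.1 kcal/mol barrier in free energy (harmonic, 1 M) above the reactant at its lowest located minimum at ωB97M-V/def2-TZVP//B3LYP-D3(BJ)/def2-SVP in the gas phase.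

Finally, the level of theory on the same geometries: with the saddle point and the minima on both sides kept as optimised at B3LYP-D3(BJ)/def2-SVP, the barrier in electronic energy above the reactant at its lowest located minimum in the gas phase comes to 24.9 kcal/mol at B3LYP-D3(BJ)/def2-SVP, 27.6 kcal/mol at PBE0-D3(BJ)/def2-SVP, 26.3 kcal/mol at PBE0-D3(BJ)/def2-TZVP and 30.4 kcal/mol at ωB97M-V/def2-TZVP.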